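I start from the step as drawn: `C1CC[C:7]([C:4](C2CC2)=[O:9])=[C:5]([CH3:8])C1>>C1CC/[C:7](=[C:4](\C2CC2)[OH:9])[C:5](=[CH2:8])C1`. H8-O9 has to form and H8-C8 has to break. The drawing changes four more bonds. C8-C5 rises to a double bond. C7-C4 rises to a double bond. C5-C7 drops to a single bond. C4-O9 drops to a single bond. I read the skeleton next. C5 and C7 are neighbours in a six-membered carbon ring, and that ring stays intact. C5 carries the methyl group, which is C8. C7 carries the carbonyl carbon C4, and C4 carries O9 and a cyclopropyl group. So H8 ends on O9, and C8 ends as a methylene end. As drawn, from left to right, this step is a [1,5] sigmatropic shift of hydrogen from a methyl group, cis to the carbonyl group, to the oxygen of an enone or enal, giving a dienol.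

Now I need energies. The saddle point and the minima on both sides were optimised at B3LYP-D3(BJ)/def2-SVP, and every other level here is a single point on those geometries. How high is the saddle point above the reactant? How far does that number differ from level to level? What does each level give for the reaction energy? I leave these open and go through the levels one at a time.

For everything below, unless the sentence names something else, read every energy as electronic energy at B3LYP-D3(BJ)/def2-SVP in the gas phase and every barrier as measured from the reactant at its lowest located minimum. My reference pair starts with the saddle point: the calculation gives a 29.5 kcal/mol barrier at B3LYP-D3(BJ)/def2-SVP in the gas phase, in electronic energy, above the reactant at its lowest located minimum. The product side comes with a reaction energy of 13.1 kcal/mol at B3LYP-D3(BJ)/def2-SVP in the gas phase, in electronic energy, between the reactant and the product, each at its lowest located minimum.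

I turn to the next level. Here the saddle point carries a 29.6 kcal/mol barrier at B3LYP/def2-SVP//B3LYP-D3(BJ)/def2-SVP in the gas phase, in electronic energy, above the reactant at its lowest located minimum. For the product I get a reaction energy of 13.6 kcal/mol at B3LYP/def2-SVP//B3LYP-D3(BJ)/def2-SVP in the gas phase, in electronic energy, between the reactant and the product, each at its lowest located minimum. In electronic energy in the gas phase, the change from B3LYP-D3(BJ)/def2-SVP to B3LYP/def2-SVP//B3LYP-D3(BJ)/def2-SVP moves the barrier, counted from the reactant at its lowest located minimum, by 0.1 kcal/mol: the two values count as about the same.

Now I switch functional. The saddle point stands at a 27.9 kcal/mol barrier at PBE0-D3(BJ)/def2-SVP//B3LYP-D3(BJ)/def2-SVP in the gas phase, in electronic energy, above the reactant at its lowest located minimum. The product side stands at a reaction energy of 12.7 kcal/mol at PBE0-D3(BJ)/def2-SVP//B3LYP-D3(BJ)/def2-SVP in the gas phase, in electronic energy, between the reactant and the product, each at its lowest located minimum. In electronic energy in the gas phase, the change from B3LYP-D3(BJ)/def2-SVP to PBE0-D3(BJ)/def2-SVP//B3LYP-D3(BJ)/def2-SVP lowers the barrier, counted from the reactant at its lowest located minimum, by 1.6 kcal/mol.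

I keep that functional and change the basis set. The computed saddle point has a 28.9 kcal/mol barrier at PBE0-D3(BJ)/def2-TZVP//B3LYP-D3(BJ)/def2-SVP in the gas phase, in electronic energy, above the reactant at its lowest located minimum. The product comes with a reaction energy of 12.0 kcal/mol at PBE0-D3(BJ)/def2-TZVP//B3LYP-D3(BJ)/def2-SVP in the gas phase, in electronic energy, between the reactant and the product, each at its lowest located minimum. In electronic energy in the gas phase, the change from B3LYP-D3(BJ)/def2-SVP to PBE0-D3(BJ)/def2-TZVP//B3LYP-D3(BJ)/def2-SVP moves the barrier, counted from the reactant at its lowest located minimum, by 0.6 kcal/mol: the two values count as about the same.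

Two levels remain. The first of them assigns the saddle point a 33.3 kcal/mol barrier at ωB97X-D/def2-TZVP//B3LYP-D3(BJ)/def2-SVP in the gas phase, in electronic energy, above the reactant at its lowest located minimum. The product receives a reaction energy of 13.6 kcal/mol at ωB97X-D/def2-TZVP//B3LYP-D3(BJ)/def2-SVP in the gas phase, in electronic energy, between the reactant and the product, each at its lowest located minimum. In electronic energy in the gas phase, the change from B3LYP-D3(BJ)/def2-SVP to ωB97X-D/def2-TZVP//B3LYP-D3(BJ)/def2-SVP raises the barrier, counted from the reactant at its lowest located minimum, by 3.8 kcal/mol.

The last one comes now. Its saddle point carries a 33.3 kcal/mol barrier at ωB97M-V/def2-TZVP//B3LYP-D3(BJ)/def2-SVP in the gas phase, in electronic energy, above the reactant at its lowest located minimum. Its product side carries a reaction energy of 12.7 kcal/mol at ωB97M-V/def2-TZVP//B3LYP-D3(BJ)/def2-SVP in the gas phase, in electronic energy, between the reactant and the product, each at its lowest located minimum. In electronic energy in the gas phase, the change from B3LYP-D3(BJ)/def2-SVP to ωB97M-V/def2-TZVP//B3LYP-D3(BJ)/def2-SVP raises the barrier, counted from the reactant at its lowest located minimum, by 3.8 kcal/mol.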